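What can be read off the drawings before any energy is asked for? In `CC(=O)[CH:8]=[N+:3]=[N-:7]` the carbon C8 carries an acetyl group and a hydrogen and is joined through N3 to the end nitrogen N7. In `CS[C:9](C)=[CH2:6]` the carbon C9 carries a methyl group and a methylthio group, and C6 is a bare methylene end. In the product `CS[C@@:9]1(C)[C@@H:8](C(C)=O)[N:3]=[N:7][CH2:6]1` a new bond C8-C9 forms and a new bond N7-C6 forms. The double bonds C9-C6 and C8-N3 drop to single bonds, and so a ring of five atoms closes.

How high should the climb be? The forecaster reasoned that the acetyl group would stabilise the diazo partner and make it sluggish. It thought that the two groups on C9 would add a cost at the new carbon-carbon bond, while the sulfur group was expected to help by polarising the alkene. For the reaction energy the forecaster argued that two sigma bonds would replace two pi bonds, and it expected a strong release of energy despite the lost link between acetyl group and diazo carbon.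

A barrier is a number only once its convention is fixed: unless something else is named, an energy here is an electronic energy at ωB97M-V/def2-TZVP on geometries from B3LYP-D3(BJ)/def2-SVP in the gas phase, and a barrier is counted from the separated molecules. For this saddle point the calculation finds a barrier of 25.4 kcal/mol in electronic energy above the separated molecules at ωB97M-V/def2-TZVP//B3LYP-D3(BJ)/def2-SVP in the gas phase. Against that value, the blind forecast of 20.0 kcal/mol for the barrier in electronic energy above the separated molecules at ωB97M-V/def2-TZVP//B3LYP-D3(BJ)/def2-SVP in the gas phase was 5.4 kcal/mol too low. The blind forecast of -35.0 kcal/mol for the reaction energy in electronic energy between the separate, relaxed molecules of the two sides at ωB97M-V/def2-TZVP//B3LYP-D3(BJ)/def2-SVP in the gas phase was 9.0 kcal/mol too low.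

Which kind of energy is meant? Zero-point energy is the vibrational energy that a molecule keeps even in its lowest state. Counting it in, going from electronic energy to electronic energy with zero-point energy at B3LYP-D3(BJ)/def2-SVP in the gas phase raises the barrier, counted from the separated molecules, by 1.4 kcal/mol. One kind further, going from electronic energy to enthalpy at B3LYP-D3(BJ)/def2-SVP in the gas phase moves the barrier, counted from the separated molecules, by 0.6 kcal/mol, which counts as about the same. With the free energy, going from electronic energy to free energy (harmonic, 1 atm) at B3LYP-D3(BJ)/def2-SVP in the gas phase raises the barrier, counted from the separated molecules, by 15.4 kcal/mol. What do the treatment of the low modes and the standard state leave? The answer is a barrier of 39.0 kcal/mol in free energy (low modes after Grimme, 1 M) above the separated molecules at ωB97M-V/def2-TZVP//B3LYP-D3(BJ)/def2-SVP in the gas phase.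

And what does the choice of level do on the same geometries? Side by side, the barrier in electronic energy above the separated molecules in the gas phase, always with the saddle point and the minima on both sides as optimised at B3LYP-D3(BJ)/def2-SVP, comes to 18.8 kcal/mol at B3LYP-D3(BJ)/def2-SVP, 27.1 kcal/mol at M06-2X/def2-TZVP, 22.6 kcal/mol at PBE0-D3(BJ)/def2-TZVP, 28.1 kcal/mol at ωB97X-D/def2-TZVP and 25.4 kcal/mol at ωB97M-V/def2-TZVP.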